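In the reactant `C/[CH:1]=[CH:3]/[CH-:6][N+:2](C1CCC1)=[CH2:7]`, a methyl group sits on C1 and a cyclobutyl group on N2, while C7 is a methylene end carrying two hydrogens. The product is `C[C@H:1]1[CH2:7][N:2](C2CCC2)[CH:6]=[CH:3]1`. As drawn, from left to right, this step is a 1,5-electrocyclisation of a C-vinyl azomethine ylide. The reactant is an open chain of five atoms, C1, C3, C6, N2 and C7, with a formal positive charge on N2 and a formal negative charge on C6. N2 and C7 are joined by a double bond, C1 and C3 by another, and C3 and C6 by a single bond. C7-C1 forms between the two chain ends and closes a five-membered ring of C1, C3, C6, N2 and C7. N2-C7 drops to a single bond and C3-C1 drops to a single bond, while C6-C3 rises to a double bond. The product carries no formal charge, and N2 in it is a neutral nitrogen with three single bonds to carbon. The product is drawn with one configuration at C1, a stereocentre bonded to C3, C7, the methyl carbon and one hydrogen. Barriers are told in electronic energy, at B3LYP-D3(BJ)/def2-SVP; barriers are heights above the reactant at its lowest located minimum; no structure was relaxed in a solvent model: each such model acts on the gas-phase geometries as they are. This step's barrier is 10.8 kcal/mol in a conductor-like polarizable continuum model of acetonitrile and 10.5 kcal/mol in the SMD (solvation model based on density) continuum model of acetonitrile, a shift of -0.3 kcal/mol with the change of model. Across the 169 steps counted in this class, the shift of the barrier has -0.5 kcal/mol as its median and -0.6 kcal/mol to -0.3 kcal/mol as the span of eight in ten; this step is one of the counted; it lies at the upper edge of that span. Should a further step of the class come up, take 0.5 kcal/mol off the value in the conductor-like model of acetonitrile, and the result estimates that step's barrier in the SMD model of acetonitrile; the margin on that is 0.2 kcal/mol (so far does the span reach from its median); the margin speaks of the shift alone and leaves open whether either model is right. Taking this step as the case, 10.8 kcal/mol less 0.5 kcal/mol is 10.3 kcal/mol, beside 10.5 kcal/mol computed in the SMD model of acetonitrile; the two lie 0.2 kcal/mol apart, inside the margin; without the 0.5 kcal/mol of the rule the gap is 0.3 kcal/mol.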